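`C[C:4](C)=[NH:6].C=[C:9]=[C:5](C)[CH2:7]O`

Look at C4-C9, N6-H7 and C7-H7: which of these bonds have to be made, and which broken? Here is the reaction as drawn: `C[C:4](C)=[NH:6].C=[C:9]=[C:5](C)[CH2:7]O>>C=[C:9](/[C:5](C)=[CH:7]\O)[C:4](C)(C)[NH2:6]`. A class means here the same pattern of bonds that form, break or change their order, between the same elements; its members are steps of two public data sets, computed anew.

Take the left side. One molecule, `C[C:4](C)=[NH:6]`, is the imine of acetone: C4 carries two methyl groups and a double bond to N6, and N6 carries one hydrogen. The other, `C=[C:9]=[C:5](C)[CH2:7]O`, is an allene with an alcohol at one end. C9 is its central carbon, double-bonded to a methylene end on one side and to C5 on the other. C5 carries a methyl group and C7. C7 carries the hydroxyl group, H7 and a second hydrogen.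

What happens at the imine? C4-C9 forms, joining the imine carbon to the central allene carbon, and C4-N6 drops to a single bond. Where does H7 go? C7-H7 breaks and N6-H7 forms, so H7 passes from carbon to nitrogen. And the chain in between? C9-C5 drops to a single bond and C5-C7 rises to a double bond. The methylene end keeps its double bond to C9. At the saddle point the reacting atoms form a ring of six atoms: C4, C9, C5, C7, H7 and N6.

What do you find in the product, `C=[C:9](/[C:5](C)=[CH:7]\O)[C:4](C)(C)[NH2:6]`? It is a diene with an enol at one end. C4 now bears two methyl groups, an amino group and C9, N6 bears two hydrogens, and C7 bears the hydroxyl group and one hydrogen.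

Counted from the separated molecules: electronic energies, gas phase, geometries from B3LYP-D3(BJ)/def2-SVP throughout. This step's barrier reads 34.2 kcal/mol at B3LYP/def2-SVP and 24.7 kcal/mol at B3LYP-D3(BJ)/def2-SVP, a move by -9.5 kcal/mol. In its class, 52 steps computed alike, the same change comes to -6.9 kcal/mol in the median and to between -8.7 kcal/mol and -5.7 kcal/mol in eight of ten: this step lies under the lower end of that span. A next step of this class computed alike: its barrier at B3LYP/def2-SVP plus the class's median, give or take 1.8 kcal/mol, is what to expect at B3LYP-D3(BJ)/def2-SVP: it held in eight of ten or more of these steps. For this step the sum did not come within the allowance: 27.3 kcal/mol, 2.6 kcal/mol from its barrier at B3LYP-D3(BJ)/def2-SVP; without the median added the miss is 9.5 kcal/mol; this step is one of the 52 steps counted.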